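Look at the bonds to be made and broken in `C1[O:2][C@H:8]1[C@H:5]1C[O:6]1>>C1[O:2][C@H:5]2C[O:6][C@@H:8]12`: O2-C5 and C8-O6 form, C5-O6 and O2-C8 break. Two carbon-oxygen bonds form and two carbon-oxygen bonds break: this step and the other members of its class, steps that start from one molecule, taken from two public data sets and computed anew, share this pattern of bonds. Of a structure only the changing bonds, and which of them have an atom in common, decide on membership; 9 non-hydrogen atoms is the largest member's size. What are you looking at in the reactant? You have two epoxide rings, each of three atoms, joined by a single bond between their ring carbons C5 and C8. Which oxygen is bonded to which carbon at the start? In one ring, O2 bridges C8 and a methylene carbon; in the other, O6 bridges C5 and a second methylene carbon. What does each reacting atom carry? C5 and C8 each bear one hydrogen, one methylene carbon and one ring oxygen, and each is also bonded to the other. O2 and O6 each have two carbon neighbours, and you will find no formal charge anywhere. Now turn to the product `C1[O:2][C@H:5]2C[O:6][C@@H:8]12`. What is new in it? You see a pair of four-membered rings sharing the bond between C5 and C8, with one oxygen in each ring: C5 now bears O2, and C8 bears O6. At the saddle point, O2, C5, O6 and C8 make up a ring of four atoms. Counted from the minimum at the reactant end of the path: electronic energies, gas phase, geometries from B3LYP-D3(BJ)/def2-SVP throughout. 73.7 kcal/mol at B3LYP-D3(BJ)/def2-SVP, 79.5 kcal/mol at ωB97M-V/def2-TZVP: this step's barrier moves by +5.8 kcal/mol between the two. The class's own record, 127 steps computed alike: a median move of +3.4 kcal/mol, eight of ten from +0.9 kcal/mol to +5.3 kcal/mol: this step lies over the upper end of that span. Take the barrier at B3LYP-D3(BJ)/def2-SVP of a next step computed alike and add the median of its class; the barrier at ωB97M-V/def2-TZVP should lie within 2.5 kcal/mol of that: the sum lay that near in eight of ten or more of the steps counted. With nothing added this step's barriers at B3LYP-D3(BJ)/def2-SVP and at ωB97M-V/def2-TZVP lie 5.8 kcal/mol apart; with the median added the sum reads 77.1 kcal/mol and misses by 2.4 kcal/mol: within the allowance; the allowance is the greater distance from the median to an end of the span, so a step past the end nearer the median may still lie within it. The 127 steps counted include this step.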